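`O=C(c1c[cH:1][cH:10][cH:7][c:3]1[O:11][CH2:8][CH:6]=[CH2:4])C(F)(F)F`

On the benzene ring of the reactant, C3 carries the ether oxygen O11. One ring neighbour of C3 is C7, which bears a hydrogen; the other ring neighbour carries the carbonyl of the trifluoromethyl ketone. O11 holds the allyl chain at its methylene end C8, and the chain runs from C8 through C6 to the terminal methylene C4. The step as drawn is `O=C(c1c[cH:1][cH:10][cH:7][c:3]1[O:11][CH2:8][CH:6]=[CH2:4])C(F)(F)F>>O=C(C1=C[CH:1]=[CH:10][C@H:7]([CH2:4][CH:6]=[CH2:8])[C:3]1=[O:11])C(F)(F)F`. The step drawn here, read from left to right, is a Claisen-type [3,3]-sigmatropic rearrangement of an allyl vinyl or allyl aryl ether, sulfide or amine. C7-C4 forms and O11-C8 breaks. C3-O11 rises to a double bond and C8-C6 rises to a double bond, while C6-C4 drops to a single bond. In the drawn product, C7 is a ring carbon with one hydrogen and the allyl chain, attached through C4, and C3 is a ketone carbon. The ring of the product has C10-C1 as a double bond and C7-C10 as a single bond, and the trifluoromethyl ketone stays on its ring carbon.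

How high is the saddle point between these two structures? Does that height stay one number when the kind of energy changes, and how far does each term shift it? Where does the step end relative to its start?

Throughout, unless something else is named, an energy here is an electronic energy at ωB97M-V/def2-TZVP on geometries from B3LYP-D3(BJ)/def2-SVP in the gas phase and a barrier is counted from the reactant at its lowest located minimum. For the bare electronic energy the calculation arrives at a 39.6 kcal/mol barrier at ωB97M-V/def2-TZVP//B3LYP-D3(BJ)/def2-SVP in the gas phase, in electronic energy, above the reactant at its lowest located minimum. Zero-point energy is the vibrational energy that a molecule keeps even in its lowest vibrational state. Its inclusion leads to a 38.2 kcal/mol barrier at ωB97M-V/def2-TZVP//B3LYP-D3(BJ)/def2-SVP in the gas phase, in electronic energy with zero-point energy, above the reactant at its lowest located minimum. For the shift on its own, at B3LYP-D3(BJ)/def2-SVP in the gas phase, electronic energy with zero-point energy in place of electronic energy lowers the barrier, counted from the reactant at its lowest located minimum, by 1.4 kcal/mol. Enthalpy comes next, with a 37.8 kcal/mol barrier at ωB97M-V/def2-TZVP//B3LYP-D3(BJ)/def2-SVP in the gas phase, in enthalpy, above the reactant at its lowest located minimum. As a shift, at B3LYP-D3(BJ)/def2-SVP in the gas phase, enthalpy in place of electronic energy lowers the barrier, counted from the reactant at its lowest located minimum, by 1.8 kcal/mol. Harmonic free energy yields a 39.5 kcal/mol barrier at ωB97M-V/def2-TZVP//B3LYP-D3(BJ)/def2-SVP in the gas phase, in free energy (harmonic, 1 atm), above the reactant at its lowest located minimum. For this kind of energy, at B3LYP-D3(BJ)/def2-SVP in the gas phase, free energy (harmonic, 1 atm) in place of electronic energy moves the barrier, counted from the reactant at its lowest located minimum, by 0.1 kcal/mol: the two values count as about the same. The treatment of low modes is a separate choice within the free energy, and the version after Grimme comes to a 38.9 kcal/mol barrier at ωB97M-V/def2-TZVP//B3LYP-D3(BJ)/def2-SVP in the gas phase, in free energy (low modes after Grimme, 1 atm), above the reactant at its lowest located minimum. Taken as a shift, at B3LYP-D3(BJ)/def2-SVP in the gas phase, free energy (low modes after Grimme, 1 atm) in place of electronic energy moves the barrier, counted from the reactant at its lowest located minimum, by 0.7 kcal/mol: the two values count as about the same. The standard state is the remaining choice. The molar standard state brings a 39.5 kcal/mol barrier at ωB97M-V/def2-TZVP//B3LYP-D3(BJ)/def2-SVP in the gas phase, in free energy (harmonic, 1 M), above the reactant at its lowest located minimum for the harmonic treatment and a 38.9 kcal/mol barrier at ωB97M-V/def2-TZVP//B3LYP-D3(BJ)/def2-SVP in the gas phase, in free energy (low modes after Grimme, 1 M), above the reactant at its lowest located minimum for the treatment after Grimme.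

What remains is where the step leads. The step has a 9.5 kcal/mol reaction energy at B3LYP-D3(BJ)/def2-SVP in the gas phase, in electronic energy, between the minima at the two ends of the path. The step shows an 8.2 kcal/mol reaction energy at ωB97M-V/def2-TZVP//B3LYP-D3(BJ)/def2-SVP in the gas phase, in electronic energy, between the minima at the two ends of the path.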